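Let us put the two structures on the board, `C[N@@H+:6]([O-:9])[C:2](C)(C)C` on the left and `CNOC(C)(C)C` on the right, and begin where the forecaster began. The forecaster thought of this as a shift of an alkyl group from a positively charged nitrogen to the oxide oxygen that this nitrogen carries. It reasoned that the migrating carbon would have to slide across the nitrogen-oxygen bond in a single move. The forecaster pictured a carbon partly bonded to both neighbours on the way over.

We can read the rest of the setting off the drawing. C2 carries three methyl groups. N6 carries a hydrogen, a methyl group and O9, with a formal plus on N6 and a formal minus on O9. C2-N6 breaks and C2-O9 forms, and the product as drawn has no formal charges.

From the three methyl groups the forecaster reasoned that C2 could carry positive charge with ease. It expected the old bond to be largely gone while the new bond would only have started, and it expected both partial bonds to be stretched. The forecaster assumed that this cation-like character would bring the barrier down from what a simple alkyl group would need. It also expected a strongly exothermic step, since the forecaster thought that the charge separation would vanish and a stronger bond would replace a weaker one. The forecaster concluded that the saddle point should therefore come before the midpoint of the change.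

Now we turn to the geometry. At the start, the optimised structure has a C2-N6 distance of 1.56 Å at the reactant end of the path. At the top of the path we find a C2-N6 distance of 1.99 Å at the transition state. On that distance, the forecast of 2.02 Å for C2-N6 was 0.03 Å too long, which counts as a hit. The other side of the triangle is the bond being made, and there the saddle point shows a C2-O9 distance of 2.02 Å. The forecast of 2.20 Å for C2-O9 was 0.18 Å too long. For reference, the finished bond ends with a C2-O9 distance of 1.44 Å at the product end of the path.

Next we ask how high the saddle point sits. A word on conventions before we write an energy on the board: what follows is electronic energy at ωB97M-V/def2-TZVP on geometries from B3LYP-D3(BJ)/def2-SVP in the gas phase wherever nothing else is named, with each barrier counted from the minimum at the reactant end of the path. The end of the path is reached with a reaction energy in electronic energy between the minima at the two ends of the path at ωB97M-V/def2-TZVP//B3LYP-D3(BJ)/def2-SVP in the gas phase that comes to -15.7 kcal/mol. For the climb itself, the calculation gives a 61.5 kcal/mol barrier in electronic energy above the minimum at the reactant end of the path at ωB97M-V/def2-TZVP//B3LYP-D3(BJ)/def2-SVP in the gas phase. Set against that number, the blind forecast of 30.0 kcal/mol for the barrier in electronic energy above the minimum at the reactant end of the path at ωB97M-V/def2-TZVP//B3LYP-D3(BJ)/def2-SVP in the gas phase was 31.5 kcal/mol too low.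

What remains is where along the change the saddle point lies. We need one more convention here: by bond order is meant the Wiberg bond order in the IAO basis, by charge the IAO charge, at B3LYP-D3(BJ)/def2-SVP. The two partial bonds carry a bond order of 0.37 for C2-N6 at the transition state and a bond order of 0.32 for C2-O9. In terms of progress, C2-N6 has covered 57% of the way to its product bond order, while C2-O9 has covered 29% of the way to its product bond order. We also note that the two forming and breaking bonds have made 43% of their change in bond order on average. As for the position of the saddle point, the blind forecast that the transition state would be early does not hold: this is a central transition state.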